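In `C=[C:3](N)[C:9](C)(C)[C-:8]=[NH2+:1]>>C=[C:3](N)[C:8]([NH2:1])=[C:9](C)C`, an amino group and a methylene end stand on C3, two methyl groups on C9, and two hydrogens on N1. A carbon-carbon bond forms, a carbon-carbon bond breaks, a carbon-carbon single bond becomes a double bond and a carbon-nitrogen double bond becomes a single bond: this pattern the step shares with the other members of its class, steps that start from one molecule, all from a public data set, all recomputed alike. In the steps of one class the same bonds change and the same ones share an atom; the members have at most 10 non-hydrogen atoms.

What is the reactant? It is an open-chain molecule with two formal charges of opposite sign: the negative one on C8, the positive one on N1, and a double bond joins these two atoms. C8 has no hydrogen as drawn, and its other neighbour is C9. C9 is a quaternary carbon, bonded to C8, to C3 and to the two methyl groups. C3 is doubly bonded to the methylene end.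

Which bonds change? C3 passes from C9 to C8: C3-C9 breaks and C8-C3 forms. C8-N1 drops to a single bond, and C8-C9 rises to a double bond. At the saddle point C3, C8 and C9 form a ring of three atoms, and N1 lies outside it.

What is new in the product? `C=[C:3](N)[C:8]([NH2:1])=[C:9](C)C` has no formal charges. N1 is now an amino group on C8, and C3 and C8 each bear one. The bond between these two carbons joins two carbon-carbon double bonds.

Both barriers are electronic energies in the gas phase, counted from the minimum at the reactant end of the path, on geometries from B3LYP-D3(BJ)/def2-SVP. This step's barrier reads 34.1 kcal/mol at B3LYP-D3(BJ)/def2-SVP and 36.8 kcal/mol at ωB97M-V/def2-TZVP, a move by +2.7 kcal/mol. Its class, 137 steps computed alike, has a median of +3.5 kcal/mol for that change, with eight of ten from +1.8 kcal/mol to +5.4 kcal/mol: this step lies inside that span. For a next step computed alike expect the barrier at ωB97M-V/def2-TZVP within 1.9 kcal/mol of its barrier at B3LYP-D3(BJ)/def2-SVP plus the class's median: in the class itself that held for eight of ten or more of the steps. 2.7 kcal/mol is this step's miss with nothing added, 0.8 kcal/mol its miss with the median added (34.1 kcal/mol gives 37.6 kcal/mol, against 36.8 kcal/mol at ωB97M-V/def2-TZVP); the second is within the allowance. This step is itself among the 137 steps counted.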